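`N#CC[N:2]=[N+:8]=[N-:4].Clc1cccc([C:9]#[CH:3])c1`

Question: what does exchanging the cyanomethyl group on N2 of an azide for a trimethylsilyl group do to its cycloaddition with a meta-chlorophenyl alkyne?

The two reactions as drawn are `N#CC[N:2]=[N+:8]=[N-:4].Clc1cccc([C:9]#[CH:3])c1>>N#CC[n:2]1[n:8][n:4][c:9](-c2cccc(Cl)c2)[cH:3]1` for the cyanomethyl member and `C[Si](C)(C)[N:2]=[N+:8]=[N-:4].Clc1cccc([C:9]#[CH:3])c1>>C[Si](C)(C)[n:2]1[n:8][n:4][c:9](-c2cccc(Cl)c2)[cH:3]1` for the trimethylsilyl member. The azide chain runs N2, N8, N4, and the alkyne has hydrogen on C3 and the chlorophenyl ring on C9. Two bonds form, N2-C3 and N4-C9, and they close the five-membered ring of the product. The group that varies sits on N2, an atom that gains a bond. In the cyanomethyl azide, N2 bears a methylene carbon, and the cyano group stands on that carbon. In the trimethylsilyl azide, N2 is bonded directly to silicon, which bears three methyl groups.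

The forecaster reasoned that the alkyne would give electrons to the azide and that the azide's empty orbital would matter most. It reasoned that the cyano group would pull electron density off the azide and make it a better acceptor. It thought that the trimethylsilyl group would be a net donor toward nitrogen and would serve this alkyne poorly. It argued that the size of the silyl group would hinder the approach of N2 to C3. The forecaster expected both effects to point the same way and the cyanomethyl azide to have the lower barrier, and it guessed a definite gap between the two members.

Here the level is ωB97M-V/def2-TZVP//B3LYP-D3(BJ)/def2-SVP in the gas phase, energies are told in electronic energy and a barrier is measured from the separated molecules, save where something else is named. On the order of the two barriers, the blind forecast that the cyanomethyl member would have the lower barrier holds: the barrier in electronic energy above the separated molecules at ωB97M-V/def2-TZVP//B3LYP-D3(BJ)/def2-SVP in the gas phase for the cyanomethyl member, 19.9 kcal/mol, is lower than that for the trimethylsilyl member, 22.2 kcal/mol. As for the size of the gap, the blind forecast of 1.5 kcal/mol for the gap by which the cyanomethyl member would lie below the other, both barriers taken in electronic energy above the separated molecules at ωB97M-V/def2-TZVP//B3LYP-D3(BJ)/def2-SVP in the gas phase, came out 0.8 kcal/mol too small, which counts as a hit. In the calculation, the barrier in electronic energy above the separated molecules at ωB97M-V/def2-TZVP//B3LYP-D3(BJ)/def2-SVP in the gas phase of the trimethylsilyl member lies 2.3 kcal/mol above that of the cyanomethyl member.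

Now the transition states, one bond at a time. By bond order is meant the Wiberg bond order in the IAO basis, at B3LYP-D3(BJ)/def2-SVP. The bond to ask about is N2-C3, which forms on the very atom that carries the group, and its partner is N4-C9. N2-C3 and N4-C9 are about equally far along at the transition state of the cyanomethyl member. In the other azide, at the transition state of the trimethylsilyl member, N2-C3 and N4-C9 are about equally far along. Set side by side, the two members are about the same in the mean share of their change in bond order that the two forming bonds have made, the share of its change in bond order that N2-C3 has made, the share of its change in bond order that N4-C9 has made and the synchronicity, all at the transition state. On the place of the saddle point along the path, the transition state is early in both members.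

Where does the step end? Between the two products, the reaction energy in electronic energy between the separate, relaxed molecules of the two sides at ωB97M-V/def2-TZVP//B3LYP-D3(BJ)/def2-SVP in the gas phase for the trimethylsilyl member, -68.8 kcal/mol, is higher than that for the cyanomethyl member, -74.3 kcal/mol. The method used for the geometries offers a second look at the pair: the barrier in electronic energy above the separated molecules at B3LYP-D3(BJ)/def2-SVP in the gas phase for the trimethylsilyl member, 16.9 kcal/mol, is higher than that for the cyanomethyl member, 14.3 kcal/mol.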